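On seeing `c1ccc([N+:8](=[CH2:3])[O-:9])cc1.FC(F)(F)[CH:4]=[CH2:6]>>FC(F)(F)[C@@H:4]1[CH2:3][N:8](c2ccccc2)[O:9][CH2:6]1`, the forecaster reasoned that O9 would be the nucleophilic end of the dipole. The step drawn here, read from left to right, is a 1,3-dipolar cycloaddition of a nitrone to an alkene. Partner A is `[CH2:3]=[N+:8]([O-:9])c1ccccc1`, which bears C3, N8 and O9, and partner B is `[CH2:6]=[CH:4]C(F)(F)F`, which bears C4 and C6.

The drawing fixes the connections. In partner A, the methylene end C3 is doubly bonded to N8, which bears the phenyl group and a positive formal charge, and O9 bears a negative formal charge. In partner B, the trifluoromethyl group stands on C4, and C6 is the methylene end of the double bond. C3-C4 forms and O9-C6 forms, closing a five-membered ring of C3, C4, C6, O9 and N8. In the drawn product, C3-N8 drops to a single bond, and C4-C6 drops to a single bond as well.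

The forecaster thought that the trifluoromethyl group would pull electron density from the alkene. The forecaster argued that the empty orbital of the alkene would have its larger coefficient on C6. The forecaster assumed that O9 would carry more of the electron density of the dipole than C3. Two bonds with different drives were expected to result. The oxygen-to-carbon bond should be the shorter at the transition state, and the carbon-carbon bond should be the longer, since it would join termini that were less well matched. The forecaster judged the barrier by comparison with other nitrone additions to activated alkenes. The forecaster pictured both forming bonds still well over their final lengths, and it thought the alkene pi bond would be only partly disrupted. The forecaster concluded that the transition state would be early.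

Now the calculation, beginning with the overall course of the step. In the calculation, the path runs in one stage. The optimised structure has C3-C4 at 2.24 Å at the transition state; the forecast of 2.25 Å for C3-C4 proved 0.01 Å too long, which counts as a hit. At the oxygen terminus it has O9-C6 at 2.11 Å: the forecast of 2.02 Å for O9-C6 proved 0.09 Å too short, which counts as a hit. The closed ring has C3-C4 at 1.55 Å at the product end of the path and O9-C6 at 1.44 Å.

How far have the bonds come at this point? By bond order is meant the Wiberg bond order in the IAO basis, at B3LYP-D3(BJ)/def2-SVP. The two new contacts stand at a bond order of 0.34 for C3-C4 at the transition state and a bond order of 0.35 for O9-C6. Within the original frameworks the same structure carries a bond order of 1.38 for C3-N8, a bond order of 1.53 for C4-C6 and a bond order of 1.22 for N8-O9. The two forming bonds have made 34% of their change in bond order on average. O9-C6 and C3-C4 are about equally far along at the transition state, with a synchronicity of 1.00 at the transition state. The blind forecast that the transition state would be early holds: the saddle point is early.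

The frontier orbitals and the energetics remain. Partner A offers the HOMO of partner A at -6.2 eV at B3LYP-D3(BJ)/def2-SVP, and partner B offers the LUMO of partner B at -0.9 eV at B3LYP-D3(BJ)/def2-SVP. The gap from the HOMO of partner A to the LUMO of partner B at B3LYP-D3(BJ)/def2-SVP, 5.3 eV, is smaller than the gap from the HOMO of partner B to the LUMO of partner A at B3LYP-D3(BJ)/def2-SVP, 6.8 eV.

What follows is electronic energy at ωB97M-V/def2-TZVP on geometries from B3LYP-D3(BJ)/def2-SVP in the gas phase, with each barrier counted from the separated molecules, wherever nothing else is named. Bending each molecule into its shape at the saddle point has a price: the electronic distortion energy of partner A at B3LYP-D3(BJ)/def2-SVP in the gas phase, 9.7 kcal/mol, is larger than that of partner B, 7.8 kcal/mol. Set against this price stands an electronic interaction energy of -17.2 kcal/mol between the two distorted partners at the transition state at B3LYP-D3(BJ)/def2-SVP in the gas phase. Across the whole step the calculation has a -40.7 kcal/mol reaction energy between the separate, relaxed molecules of the two sides, in electronic energy at ωB97M-V/def2-TZVP//B3LYP-D3(BJ)/def2-SVP in the gas phase. For the climb itself it gives a barrier of 6.0 kcal/mol above the separated molecules, in electronic energy at ωB97M-V/def2-TZVP//B3LYP-D3(BJ)/def2-SVP in the gas phase. The blind forecast of 14.0 kcal/mol for the barrier in electronic energy above the separated molecules at ωB97M-V/def2-TZVP//B3LYP-D3(BJ)/def2-SVP in the gas phase proved 8.0 kcal/mol too high.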